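Question: for the ring closure between `COC(=O)[CH:3]=[N+:5]=[N-:6]` and `C[C:2]#[C:4]Br` to give `COC(=O)[C@@H]1N=NC(Br)=C1C`, how high is the barrier, how long are the two new bonds at the saddle point, and where on the path does the saddle point lie?

On seeing the structures, the forecaster thought of a cycloaddition in which a three-atom unit closes a ring across the two carbons of a triple bond. The drawn structures say what has to happen. C3-C2 forms and N6-C4 forms. C3 carries the ester group and a hydrogen, C2 carries a methyl group, C4 carries the bromine. The product ring has five members.

On the barrier, the forecaster reasoned that both molecules carry substituents on their reacting atoms. It reasoned further that the triple bond would have to bend its substituents away to reach the ring geometry. From this the forecaster concluded that the climb from the complex should be of the size usual for this pairing of reactants.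

On the lengths, the forecaster argued that the carbon-carbon contact should be the tighter one, since it thought the ester-bearing carbon the softer and more polarizable site. The forecaster pictured the methyl group on the other carbon as a help to that contact. The nitrogen-carbon contact was expected to stay wider, because the forecaster thought of a hard nitrogen meeting a carbon that carries a large bromine. Both bonds were expected to stand about midway in their making, so the forecaster concluded that the saddle point should sit in the middle of the path.

Now to the calculation. For the names used below, partner A is `COC(=O)[CH:3]=[N+:5]=[N-:6]`, which bears C3, N5 and N6, and partner B is `C[C:2]#[C:4]Br`, which bears C2 and C4. At the saddle point the reacting atoms form a ring of five atoms, with the ester carbonyl group s-trans to the C3-N5 bond, and the path runs in one stage. The optimised structure has a single imaginary frequency of 455i cm-1.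

The carbon-carbon contact comes next: the geometry shows a C3-C2 distance of 2.31 Å at the transition state, against a C3-C2 distance of 1.51 Å at the product end of the path. The blind forecast of 2.20 Å for C3-C2 at the transition state came out 0.11 Å too short, which counts as a hit.

The other contact is that between nitrogen and the bromine-bearing carbon. Here the calculation finds an N6-C4 distance of 2.24 Å, and the path ends with an N6-C4 distance of 1.43 Å at the product end of the path. On this length, the blind forecast of 2.48 Å for N6-C4 at the transition state came out 0.24 Å too long. The guess that the carbon-carbon contact would be the tighter one does not hold: the nitrogen-carbon contact is the shorter.

How far have the bonds come? A convention is needed: by bond order is meant the Wiberg bond order in the IAO basis, by charge the IAO charge, at B3LYP-D3(BJ)/def2-SVP. In these terms C3-C2 has made 28% of its change in bond order at the transition state, and N6-C4 has made 25% of its change in bond order. The computed measure of how evenly the bonds change is a synchronicity of 0.95 at the transition state. Within partner B the triple bond keeps a bond order of 2.45 for C2-C4 at the transition state. As to the place of the saddle point on the path, the blind forecast that the transition state would be central does not hold: the transition state is early.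

The energies remain, and they too need a convention: the level is ωB97M-V/def2-TZVP//B3LYP-D3(BJ)/def2-SVP in the gas phase and the energies are given in electronic energy, unless something else is named; a barrier is counted from the complex of the two partners. Splitting the climb into its parts, the 19.1 kcal/mol of electronic energy to distort partner A, the 13.7 kcal/mol of electronic energy to distort partner B and the electronic interaction energy of -16.2 kcal/mol between them add up to the barrier of 16.6 kcal/mol in electronic energy above the separated molecules at B3LYP-D3(BJ)/def2-SVP in the gas phase. The minima at the two ends of the path are separated by a reaction energy in electronic energy between the minima at the two ends of the path at ωB97M-V/def2-TZVP//B3LYP-D3(BJ)/def2-SVP in the gas phase that comes to -46.1 kcal/mol. The quantity asked for is a barrier in electronic energy above the complex of the two partners at ωB97M-V/def2-TZVP//B3LYP-D3(BJ)/def2-SVP in the gas phase that comes to 26.3 kcal/mol. The blind forecast of 21.0 kcal/mol for the barrier in electronic energy above the complex of the two partners at ωB97M-V/def2-TZVP//B3LYP-D3(BJ)/def2-SVP in the gas phase came out 5.3 kcal/mol too low.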